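`CC(=O)/[CH:2]=[N+:5](/C)[O-:3].N#CC[C:7]#[CH:6]>>CC(=O)[C@@H:2]1[N:5](C)[O:3][C:7](CC#N)=[CH:6]1`

`CC(=O)/[CH:2]=[N+:5](/C)[O-:3].c1cc([C:7]#[CH:6])ccn1>>CC(=O)[C@H:2]1[N:5](C)[O:3][C:7](c2ccncc2)=[CH:6]1`

Each of the two reactions drawn here, read from left to right, is a 1,3-dipolar cycloaddition of a nitrone to an alkyne.

The single change between the two structures is the group on C7 of the alkyne: a cyanomethyl group in the cyanomethyl member and a 4-pyridyl group in the 4-pyridyl member. The nitrone is the same molecule in both reactions. Its C2 carries a hydrogen and an acetyl group and is double-bonded to N5. N5 carries a methyl group and a formal positive charge and is single-bonded to O3, which carries a formal negative charge. The alkyne is terminal: C6 carries a hydrogen and is triply bonded to C7. In both reactions two bonds form, C2-C6 and O3-C7. C2-N5 drops to a single bond, and C6-C7 drops to a double bond. No bond breaks as drawn. The varied group stands directly on C7, an atom that gains a bond. In the cyanomethyl member, a methylene carbon is bonded to C7, and the cyano group stands on that methylene. In the 4-pyridyl member, the ring carbon opposite the ring nitrogen is bonded to C7. Each product is a dihydroisoxazole, a five-membered ring that runs O3, N5, C2, C6, C7, with O3 and N5 still bonded to each other.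

No structure is optimised anew for either level: the geometries are those of B3LYP-D3(BJ)/def2-SVP; both members' barriers are counted from the separated molecules; no lower barrier is named where the two lie within 1.0 kcal/mol; the numbers compared are electronic energies in the gas phase. At B3LYP-D3(BJ)/def2-SVP one finds a barrier of 5.7 kcal/mol for the cyanomethyl member and of 7.4 kcal/mol for the 4-pyridyl member: the two lie 1.7 kcal/mol apart, and the cyanomethyl member has the lower barrier. The cyanomethyl member's barrier stands at 10.1 kcal/mol and the 4-pyridyl member's at 11.7 kcal/mol at B3LYP-D3(BJ)/def2-TZVP; between the two lies a gap of 1.6 kcal/mol, the cyanomethyl member being the lower. Set against B3LYP-D3(BJ)/def2-SVP, B3LYP-D3(BJ)/def2-TZVP moves the cyanomethyl member's barrier by +4.4 kcal/mol and the 4-pyridyl member's by +4.3 kcal/mol; the 4-pyridyl member's barrier less the cyanomethyl member's makes a gap of +1.7 kcal/mol before the change and of +1.6 kcal/mol after, a move of 0.1 kcal/mol. Among 266 counted pairs that 274 reactions of the class form, a gap moves by 0.4 kcal/mol in the median where a barrier moves by 4.9 kcal/mol (sizes alone), and by 0.8 kcal/mol or less in eight pairs of ten; the order that is called at B3LYP-D3(BJ)/def2-SVP, in 183 pairs, stands at B3LYP-D3(BJ)/def2-TZVP in 165, is turned round in none and is too close to call in 18; this pair is among those counted. Turning to a further pair of the class, the estimate of the gap at B3LYP-D3(BJ)/def2-TZVP is the gap at B3LYP-D3(BJ)/def2-SVP, to within 0.8 kcal/mol in eight cases of ten; a single barrier is another matter: its median move, 4.9 kcal/mol, is at least twice the gap's, 0.4 kcal/mol; the 0.8 kcal/mol comes from the spread of the gaps' moves and holds nothing of the error of either level. This pair's gap moves by 0.1 kcal/mol, within the 0.8 kcal/mol that eight of ten keep; the cyanomethyl member has the lower barrier at B3LYP-D3(BJ)/def2-SVP and at B3LYP-D3(BJ)/def2-TZVP alike: the order holds.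

How often such an estimate holds was counted on some computed cases of the class; for further cases it may hold less often.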